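`C=C1[C-:2](C)[C@@H:1](O)[N+:6]1=C`

Student: How high is the barrier for opening this four-membered ring, and how much does the number move when the level of theory is changed?

Tutor: Begin with the bonds. Only one bond has to break, C1-N6, and nothing new has to form. Look at the starting structure `C=C1[C-:2](C)[C@@H:1](O)[N+:6]1=C`. C1 is the ring carbon that carries the hydroxyl group. One of its ring neighbours is N6, the positively charged nitrogen that also holds an exocyclic methylene group by a double bond. Its other ring neighbour is C2, the carbon with the formal negative charge and a methyl group. The remaining ring atom is a carbon with its own exocyclic methylene group, and it joins C2 to N6.

Now let C1-N6 break. The ring is gone, and the formal charges on C2 and N6 go with it. C2-C1 rises to a double bond. What remains is the open chain `C=C(/[C:2](C)=[CH:1]\O)[N:6]=C`, in which N6 is a neutral nitrogen still attached to the carbon that was its other ring neighbour. At the saddle point the reacting atoms form a ring of four atoms.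

That much the drawings tell us. They leave your two questions open: how high is the climb to the saddle point, and which number does each level give? Before any energy we need a convention: the level is B3LYP-D3(BJ)/def2-SVP in the gas phase and the energies are given in electronic energy, unless something else is named; a barrier is counted from the minimum at the reactant end of the path. The other two levels are single points on the saddle point and the minima found at that level.

For the climb, the barrier in electronic energy above the minimum at the reactant end of the path in the gas phase, always with the saddle point and the minima on both sides as optimised at B3LYP-D3(BJ)/def2-SVP, comes to 10.8 kcal/mol at B3LYP-D3(BJ)/def2-SVP, 11.0 kcal/mol at B3LYP/def2-SVP and 12.3 kcal/mol at M06-2X/def2-TZVP.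

What about the energy between the two ends of the path? With the geometry's own level the calculation gives a -50.5 kcal/mol reaction energy in electronic energy between the minima at the two ends of the path at B3LYP-D3(BJ)/def2-SVP in the gas phase. The next level in the same order gives a -49.4 kcal/mol reaction energy in electronic energy between the minima at the two ends of the path at B3LYP/def2-SVP//B3LYP-D3(BJ)/def2-SVP in the gas phase. The third gives a -50.5 kcal/mol reaction energy in electronic energy between the minima at the two ends of the path at M06-2X/def2-TZVP//B3LYP-D3(BJ)/def2-SVP in the gas phase.

Now to the second part of your question, the shifts of the barrier, level by level. According to the calculation, set against B3LYP-D3(BJ)/def2-SVP, B3LYP/def2-SVP//B3LYP-D3(BJ)/def2-SVP moves the barrier, counted from the minimum at the reactant end of the path, by 0.1 kcal/mol, which counts as about the same, both in electronic energy in the gas phase. For the other level, set against B3LYP-D3(BJ)/def2-SVP, M06-2X/def2-TZVP//B3LYP-D3(BJ)/def2-SVP raises the barrier, counted from the minimum at the reactant end of the path, by 1.5 kcal/mol, both in electronic energy in the gas phase.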